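`CCC[C:6]#[N+:5][S-:1].c1coc([CH:4]=[CH2:7])c1`

I start with the drawings. One partner is the same in both reactions: `CCC[C:6]#[N+:5][S-:1]`, a chain of S1, N5 and C6, with a propyl group on C6. The other partner is a monosubstituted alkene, with C4 double-bonded to C7. C7 is a bare methylene end. C4 carries the group that varies: a 2-furyl ring in `[CH2:7]=[CH:4]c1ccco1`, a cyclopropyl ring in `C=CC1CC1`. That puts the change on an atom that gains a bond.

Two bonds must form: C6-C7 and S1-C4. C7-C4 drops to a single bond. C6-N5 is drawn triple on one side and double on the other. The product is a five-membered ring, `CCCC1=NS[C@@H](c2ccco2)C1` in the furyl case.

What would the group do? The forecaster reasoned that both groups would be small and that electronics would decide. It expected the furyl ring to extend the pi system of the alkene and to narrow both frontier gaps with the dipole. It reasoned that the ring would also spread any charge or radical character building on C4. It thought the bent bonds of the cyclopropyl ring could offer some of the same help, but it judged that help weaker. The forecaster concluded that the 2-furyl member would have the lower barrier. It assumed that cyclopropyl would recover part of the furyl help, and it guessed a figure for the gap.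

Now the energies. What follows is electronic energy at ωB97M-V/def2-TZVP on geometries from B3LYP-D3(BJ)/def2-SVP in the gas phase wherever nothing else is named, with each barrier counted from the separated molecules. On the order of the two barriers, the blind forecast that the 2-furyl member would have the lower barrier holds: the barrier in electronic energy above the separated molecules at ωB97M-V/def2-TZVP//B3LYP-D3(BJ)/def2-SVP in the gas phase for the cyclopropyl member, 9.7 kcal/mol, is higher than that for the 2-furyl member, 8.6 kcal/mol. As for the size of the gap, the blind forecast of 2.0 kcal/mol for the gap by which the 2-furyl member would lie below the other, both barriers taken in electronic energy above the separated molecules at ωB97M-V/def2-TZVP//B3LYP-D3(BJ)/def2-SVP in the gas phase, came out 0.9 kcal/mol too large, which counts as a hit. In the calculation, the barrier in electronic energy above the separated molecules at ωB97M-V/def2-TZVP//B3LYP-D3(BJ)/def2-SVP in the gas phase of the 2-furyl member lies 1.1 kcal/mol below that of the cyclopropyl member. I keep that number in mind.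

Now I go to the saddle points. The group stands on C4. The bond to ask about is S1-C4, and then C6-C7 at the methylene end. The bond orders are of Wiberg's kind, in the IAO basis, at B3LYP-D3(BJ)/def2-SVP. I set the progress of these two bonds side by side for the two members. The two members are about the same in the mean share of their change in bond order that the two forming bonds have made, the share of its change in bond order that C6-C7 has made and the share of its change in bond order that S1-C4 has made, all at the transition state. I take that as the finding.

Where does each saddle point sit on the path? The transition state is early in both members. How evenly do the bonds change within each member? The synchronicity at the transition state of the cyclopropyl member, 0.85, is larger than that at the transition state of the 2-furyl member, 0.78.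

Where does the step end? Both reactions close a ring through S1 and C4. The reaction energy in electronic energy between the separate, relaxed molecules of the two sides at ωB97M-V/def2-TZVP//B3LYP-D3(BJ)/def2-SVP in the gas phase for the cyclopropyl member, -50.3 kcal/mol, is lower than that for the 2-furyl member, -47.5 kcal/mol.

I look back at the barriers once again. The barrier in electronic energy above the separated molecules at B3LYP-D3(BJ)/def2-SVP in the gas phase for the cyclopropyl member, 4.2 kcal/mol, is higher than that for the 2-furyl member, 2.0 kcal/mol.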